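In `O=[C:9]=[C:8](C1OCCO1)/[CH:4]=[CH:2]\[CH:1]=[CH2:6]>>O=[C:9]1[CH2:6][CH:1]=[CH:2][CH:4]=[C:8]1C1OCCO1`, C9 is the central carbon of a ketene, doubly bonded to its oxygen and to C8, and C6 is a methylene end, doubly bonded to C1. The step drawn here, read from left to right, is a six-electron ring closure of a dienylketene to a cyclohexa-2,4-dienone. The reactant is an open chain in which C8 carries a cyclic acetal through the acetal carbon, which bears one hydrogen and both oxygen atoms of that group. The acetal ring has five members, two of them oxygen. C8 is also bonded to C4, and C4 is doubly bonded to C2, with C8 and C1 drawn cis across that double bond. The product is a cyclic ketone with six carbon atoms in its ring. Going round it from the carbonyl carbon C9, the atoms are C6, C1, C2, C4 and C8. C9-C6 is the new bond and closes the ring, and the drawing shows no bond between two atoms gone. C9-C8 drops to a single bond, as do C4-C2 and C1-C6. C8-C4 rises to a double bond, and so does C2-C1. On the product side, C6 is a methylene group between C9 and C1, and C8, which bears the acetal, is a doubly bonded ring carbon next to the carbonyl carbon. A reaction energy is the difference between the reactant and the product, each at its lowest located minimum; only the level of the energy changes: the geometries are those of B3LYP-D3(BJ)/def2-SVP; the comparison is of electronic energies in the gas phase. This step's reaction energy is -25.4 kcal/mol at M06-2X/def2-TZVP and -27.6 kcal/mol at ωB97M-V/def2-TZVP: the reaction energy shifts by -2.2 kcal/mol. Within the class, over 127 counted steps, the median shift is -2.3 kcal/mol, with eight of ten between -3.1 kcal/mol and -1.8 kcal/mol; this step is among those counted and lies inside that span. For a further step of this class, the estimate of the reaction energy at ωB97M-V/def2-TZVP is the value at M06-2X/def2-TZVP less 2.3 kcal/mol, allowing 0.8 kcal/mol, as far as that span reaches from the median; such a margin covers the move from one level to the other and says nothing of the error left at the second. Worked on this step, -25.4 kcal/mol less 2.3 kcal/mol makes -27.7 kcal/mol; the calculation at ωB97M-V/def2-TZVP has -27.6 kcal/mol; 0.1 kcal/mol apart, inside the margin.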